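The benzyl member: `c1ccc(C[C@H:3]2[CH:8]=[CH:6][CH2:2]2)cc1>>c1ccc(C/[CH:3]=[CH:8]/[CH:6]=[CH2:2])cc1`. The 4-(methoxycarbonyl)phenyl member: `COC(=O)c1ccc([C@@H:3]2[CH:8]=[CH:6][CH2:2]2)cc1>>COC(=O)c1ccc(/[CH:3]=[CH:8]/[CH:6]=[CH2:2])cc1`.

As drawn, from left to right, either reaction is an electrocyclic ring opening of a cyclobutene.

The four-membered ring is the same in the benzyl member and in the 4-(methoxycarbonyl)phenyl member, and so is the bond work done on it. Going round that ring, you meet C3, which carries the substituent and one hydrogen, then C8 and C6, joined by the ring's double bond, then C2, a methylene carbon bonded to C3. One bond breaks in each reaction: the ring single bond C3-C2. No bond forms between atoms that start unbonded. The rest is a redrawing along the chain: C3-C8 rises to a double bond, C6-C2 rises to a double bond, and C8-C6 drops to a single bond.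

The one thing changed is the group on C3. In the benzyl member, a methylene links C3 to an unsubstituted phenyl ring. In the 4-(methoxycarbonyl)phenyl member, C3 is bonded straight to the phenyl ring, and a methyl ester stands at the ring position opposite C3. The changed group therefore sits on an atom that loses a bond, at one end of the bond that breaks. Each product is an open diene chain running C3, C8, C6, C2, with a terminal methylene at C2 and the group still on C3, drawn trans across C3-C8.

At 1.0 kcal/mol or less a gap counts as too close to call; the two barriers have one kind of zero: the reactant at its lowest located minimum; the geometries come from the gas phase for both media; electronic energy and the level B3LYP-D3(BJ)/def2-SVP hold for every barrier here.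

In the gas phase, the benzyl member has a barrier of 33.4 kcal/mol and the 4-(methoxycarbonyl)phenyl member one of 27.5 kcal/mol, a gap of 5.9 kcal/mol with the 4-(methoxycarbonyl)phenyl member as the lower.

The benzyl member comes to a barrier of 33.0 kcal/mol in a conductor-like polarizable continuum model of acetonitrile, the 4-(methoxycarbonyl)phenyl member to one of 27.4 kcal/mol: the 4-(methoxycarbonyl)phenyl member has the lower one, by 5.6 kcal/mol.

Going from the gas phase to the conductor-like model of acetonitrile, the barrier of the benzyl member moves by -0.4 kcal/mol, that of the 4-(methoxycarbonyl)phenyl member by -0.1 kcal/mol; the 4-(methoxycarbonyl)phenyl member's barrier less the benzyl member's makes a gap of -5.9 kcal/mol before the change and of -5.6 kcal/mol after, a move of 0.3 kcal/mol.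

Across 177 counted pairs of 120 reactions in this class, the median size of a barrier's move is 0.2 kcal/mol, that of a gap's move 0.2 kcal/mol; 0.4 kcal/mol or less holds for eight of ten gaps; 110 of the pairs have a gap that is called in the gas phase: in the conductor-like model of acetonitrile the order is kept in 108 of these, turned round in none and too close to call in 2; the count holds this pair too.

Turning to a further pair of the class, the gap in the conductor-like model of acetonitrile is usually found within 0.4 kcal/mol of the gap in the gas phase; against a gap's 0.2 kcal/mol, a barrier's own median move is 0.2 kcal/mol: no more; how true the continuum model is lies outside these numbers.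

Worked on this pair: a move of 0.3 kcal/mol, within the 0.4 kcal/mol that eight of ten keep; the pair's order holds: the 4-(methoxycarbonyl)phenyl member has the lower barrier in the gas phase and in the conductor-like model of acetonitrile.

How often such an estimate holds was counted on some computed cases of the class; for further cases it may hold less often.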